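`O=[CH:4][O:3]N[C:6](=O)[NH2:8]`

A formyl group sits on O3 and an amino group on the carbonyl carbon C6 in the step `O=[CH:4][O:3]N[C:6](=O)[NH2:8]>>O=[C:6]1N[O:3]1.O=[CH:4][NH2:8]`. The class of this step gathers steps that start from one molecule, drawn from two public data sets and recomputed at one level, in each of which, as here, a carbon-nitrogen bond forms, a carbon-oxygen bond forms, a carbon-nitrogen bond breaks and a carbon-oxygen bond breaks. The sorting looks at the changing bonds and at which of them share an atom, at nothing beyond in the molecule; the members hold up to 9 non-hydrogen atoms. The reactant is one open chain. Its amino nitrogen N8 bears two hydrogens and is bonded to C6. C6 carries a doubly bonded oxygen and the chain nitrogen, which bears one hydrogen and is bonded to O3. O3 has two single bonds, one to the chain nitrogen and one to C4, and C4 carries one hydrogen and a doubly bonded oxygen. N8 and C4 stand at opposite ends of the chain. Four bonds change. C4-O3 breaks, and the formyl carbon parts from O3. C6-N8 breaks, and the amino nitrogen parts from C6. N8-C4 forms, and C6-O3 forms. At the saddle point N8, C4, O3 and C6 are the four atoms of a ring. New in the products are a ring of three atoms, made up of C6, O3 and the chain nitrogen, and formamide, in which C4 now bears N8. The two barriers told here count from the minimum at the reactant end of the path; in this class one molecule passes through the saddle point; all at B3LYP-D3(BJ)/def2-SVP in the gas phase, the geometries and harmonic frequencies too. To the electronic barrier is added the change in zero-point energy, the energy that a molecule's vibrations keep even at absolute zero. This step's barrier is 71.5 kcal/mol in electronic energy and 69.9 kcal/mol with zero-point energy: a correction of -1.6 kcal/mol. Over 104 counted steps of the class: a median correction of -4.0 kcal/mol, -4.6 kcal/mol to -2.8 kcal/mol for four in five; this step's correction lies over that range. On a further step of the class take 4.0 kcal/mol off the electronic barrier and keep a margin of 1.2 kcal/mol: that held in at least four of five counted steps. 71.5 kcal/mol less 4.0 kcal/mol leaves 67.5 kcal/mol; computed: 69.9 kcal/mol; the gap, 2.4 kcal/mol, lies outside the margin.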